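The forecaster saw this step: `c1(F)ccccc1Cn1nc(cc1-c1nocc1)-c1n[c:8]([O-:3])c(cn1)S(=O)(=O)C.[CH3:7][Cl:6]>>c1(F)ccccc1Cn1c(-c2nocc2)cc(n1)-c1n[c:8](c(cn1)S(=O)(=O)C)[O:3][CH3:7].[Cl-:6]`. It pictured one backside displacement at the methyl carbon C7. The forecaster reasoned that the height of the barrier depends on how available the negative charge on O3 is.

What do the drawn structures say? The step is an SN2 attack on an alkyl halide by an aryloxide. The substrate carries its formal negative charge on O3, which is bonded to the ring carbon C8. The chloromethane offers C7 bonded to Cl6. O3-C7 forms and C7-Cl6 breaks. In the product, O3 is bonded to both C8 and C7, and the chloride stands alone.

How available is the charge on O3? The forecaster thought it strongly delocalized. It reasoned that the ring nitrogen beside C8 and the sulfonyl group on the neighbouring carbon pull the charge away. The forecaster concluded that O3 is a very weak base and a poor nucleophile.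

How high should the barrier be? The forecaster expected the weak nucleophile to raise it above that of a plain chloride exchange at chloromethane.

How long should the two bonds be at the transition state? The forecaster reasoned that a weak nucleophile means a fairly central to somewhat late transition state. C7-Cl6 should be well stretched, close to its value in a symmetric chloride exchange. The forming O3-C7 bond should stay clearly longer than the finished ether bond.

Now the calculation. A neural network potential named OrbMol v2 supplied the geometries and energies. Values are gas-phase electronic energy, counted from the complex of both partners, unless noted. GFN2-xTB gave both the charges and the Wiberg bond orders.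

How high does the barrier lie? The calculation finds a 20.5 kcal/mol barrier. The blind forecast of 26.0 kcal/mol for the barrier ended up 5.5 kcal/mol too high. The barrier belongs to a single starting conformer.

How far have the bonds changed at the transition state? The optimised structure shows an O3-C7 bond order of 0.39 at the transition state, a C7-Cl6 bond order of 0.47 and a C8-O3 bond order of 1.39.

And the lengths? The reactant shows C7-Cl6 of length 1.81 Å in the path's first minimum, and the saddle point shows C7-Cl6 measuring 2.33 Å in the transition state. The forecast of 2.22 Å for C7-Cl6 came out 0.11 Å too short.

The other bond comes next. The product shows an O3-C7 distance of 1.45 Å at the product end, and the saddle point shows O3-C7 of length 1.98 Å in the transition state. The guess of 1.93 Å for O3-C7 ended up 0.05 Å too short. The potential approximates ωB97M-V in def2-TZVPD.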